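The step under discussion is `c1cc([C:7]2=[CH:1][CH:9]=[CH:4][C@@H:5]2[SiH3:3])co1>>c1cc([C@:7]2([SiH3:3])[CH:5]=[CH:4][CH:9]=[CH:1]2)co1`. As drawn, the silyl group sits on C5, a saturated carbon of a five-membered ring, and C5 is bonded to C7, the ring carbon that carries the furyl group. Comparing the two sides, Si3-C7 forms and Si3-C5 breaks, C5-C4 and C1-C9 rise to double bonds, and C7-C1 and C9-C4 drop to single bonds. As drawn, from left to right, this step is a [1,5]-sigmatropic shift of a silyl group around a cyclopentadiene ring.

From the structures alone, one would expect this silyl group to migrate easily. The forecaster reasoned that a large and polarizable silicon could bridge C5 and C7 in the transition state. It reasoned that low-lying empty orbitals on silicon would accept electron density from the diene. The barrier was thought to be raised only slightly by the furyl group. The forecaster reasoned that this group would lose its conjugation with the diene on reaching the product. It judged that two substituents on one tetrahedral carbon would disfavour the product as well. The forecaster concluded that the shift onto the substituted carbon should be somewhat uphill.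

What follows is electronic energy at ωB97M-V/def2-TZVP on geometries from B3LYP-D3(BJ)/def2-SVP in the gas phase wherever nothing else is named, with each barrier counted from the reactant at its lowest located minimum. The calculation finds a barrier of 15.6 kcal/mol in electronic energy above the reactant at its lowest located minimum at ωB97M-V/def2-TZVP//B3LYP-D3(BJ)/def2-SVP in the gas phase. As to the height of this climb, the blind forecast of 16.0 kcal/mol for the barrier in electronic energy above the reactant at its lowest located minimum at ωB97M-V/def2-TZVP//B3LYP-D3(BJ)/def2-SVP in the gas phase was 0.4 kcal/mol too high, which counts as a hit.

The starting point of the count is a choice of its own. Taken from the minimum at the reactant end of the path, the same saddle point has a barrier of 14.7 kcal/mol in electronic energy above the minimum at the reactant end of the path at ωB97M-V/def2-TZVP//B3LYP-D3(BJ)/def2-SVP in the gas phase.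

The level of theory is the next thing to vary. The barrier in electronic energy above the reactant at its lowest located minimum in the gas phase, always with the saddle point and the minima on both sides as optimised at B3LYP-D3(BJ)/def2-SVP, comes to 18.1 kcal/mol at B3LYP-D3(BJ)/def2-SVP, 19.0 kcal/mol at B3LYP/6-31G(d), 17.1 kcal/mol at ωB97X-D/def2-TZVP and 15.6 kcal/mol at ωB97M-V/def2-TZVP. Two of these values can then be set against the first of the four. For the first comparison, in electronic energy in the gas phase, the change from B3LYP-D3(BJ)/def2-SVP to B3LYP/6-31G(d)//B3LYP-D3(BJ)/def2-SVP moves the barrier, counted from the reactant at its lowest located minimum, by 1.0 kcal/mol, which counts as about the same. For the second, in electronic energy in the gas phase, the change from B3LYP-D3(BJ)/def2-SVP to ωB97X-D/def2-TZVP//B3LYP-D3(BJ)/def2-SVP moves the barrier, counted from the reactant at its lowest located minimum, by 1.0 kcal/mol, which counts as about the same.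

One further variation remains. Going from the gas phase to a conductor-like polarizable continuum model of acetonitrile at B3LYP-D3(BJ)/def2-SVP, in electronic energy, moves the barrier, counted from the reactant at its lowest located minimum, by 0.1 kcal/mol, which counts as about the same. Going from the gas phase to the SMD (solvation model based on density) continuum model of acetonitrile at B3LYP-D3(BJ)/def2-SVP, in electronic energy, moves the barrier, counted from the reactant at its lowest located minimum, by 0.2 kcal/mol, which counts as about the same. Toluene is the second case, and here going from the gas phase to a conductor-like polarizable continuum model of toluene at B3LYP-D3(BJ)/def2-SVP, in electronic energy, moves the barrier, counted from the reactant at its lowest located minimum, by 0.0 kcal/mol, which counts as about the same. Going from the gas phase to the SMD (solvation model based on density) continuum model of toluene at B3LYP-D3(BJ)/def2-SVP, in electronic energy, moves the barrier, counted from the reactant at its lowest located minimum, by 0.3 kcal/mol, which counts as about the same.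

The step ends with a 5.4 kcal/mol reaction energy in electronic energy between the separate, relaxed molecules of the two sides at ωB97M-V/def2-TZVP//B3LYP-D3(BJ)/def2-SVP in the gas phase. The blind forecast of 4.0 kcal/mol for the reaction energy in electronic energy between the separate, relaxed molecules of the two sides at ωB97M-V/def2-TZVP//B3LYP-D3(BJ)/def2-SVP in the gas phase was 1.4 kcal/mol too low, which counts as a hit. The path has a 4.6 kcal/mol reaction energy in electronic energy between the minima at the two ends of the path at ωB97M-V/def2-TZVP//B3LYP-D3(BJ)/def2-SVP in the gas phase. The calculation closes with a 6.8 kcal/mol reaction energy in electronic energy between the minima at the two ends of the path at B3LYP-D3(BJ)/def2-SVP in the gas phase.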